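Note to self, on the bonds to make and break in `COC(=O)O[C:4](=[CH2:3])[CH-:8][N+:7](C)=[CH2:6]>>COC(=O)O[C:4]1=[CH:8][N:7](C)[CH2:6][CH2:3]1`: C6-C3 forms, and the drawing has no bond breaking outright. Three drawn bond orders also change. C4-C3 drops to a single bond. N7-C6 drops to a single bond. C8-C4 rises to a double bond.

Reading the left side atom by atom: C3 is a methylene end, doubly bonded to C4. C4 also carries the oxygen of the methyl carbonate group and is singly bonded to C8. C8 has one hydrogen and the formal minus charge. N7 has the formal plus charge, a methyl group and a double bond to C6, another methylene end. So the chain runs C3, C4, C8, N7, C6, five atoms long, with a methylene end at each terminus. On the right side, `COC(=O)O[C:4]1=[CH:8][N:7](C)[CH2:6][CH2:3]1` carries no formal charges and has a five-membered ring. In it C8 is doubly bonded to C4, N7 still has its methyl group, and the carbonate group still sits on C4.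

The step drawn here, read from left to right, is a 1,5-electrocyclisation of a C-vinyl azomethine ylide.

Conventions for later me: energies are given in electronic energy at B3LYP-D3(BJ)/def2-SVP in the gas phase, unless something else is named, and a barrier is counted from the minimum at the reactant end of the path. One more convention: charges are IAO charges and bond orders are Wiberg bond orders in the IAO basis.

Now the path. The atoms to watch are C6 and C3, the two methylene ends. 1% into the stretch of the path in which the bonds change, the electronic energy at B3LYP-D3(BJ)/def2-SVP in the gas phase stands at 6.0 kcal/mol above the minimum at the reactant end of the path; C6-C3 is 2.79 Å long (bond order 0.21).

Where does the transition state lie? The transition state lies at 34% of the stretch of the path in which the bonds change.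

How high is the climb to it? The climb comes out as a 10.5 kcal/mol barrier in electronic energy above the minimum at the reactant end of the path at B3LYP-D3(BJ)/def2-SVP in the gas phase. Beside that barrier stands a 10.0 kcal/mol barrier in electronic energy above the minimum at the reactant end of the path at ωB97M-V/def2-TZVP//B3LYP-D3(BJ)/def2-SVP in the gas phase.

How far has the bond change come at that transition state? Judged by how far the bond change has come at the transition state, 32% (under 40% early, over 60% late), the transition state is early; the per cent of the stretch says where it lies on the way, which is another measure.

Where does C6-C3 reach the middle of its change? C6-C3 reaches half of its change at 48% of the stretch of the path in which the bonds change. As for the path as a whole, along the path the bonds change in one stage.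

How long is C6-C3 past the saddle point, and what is its bond order? 95% into the stretch of the path in which the bonds change, the electronic energy at B3LYP-D3(BJ)/def2-SVP in the gas phase stands at 19.9 kcal/mol below the minimum at the reactant end of the path; C6-C3 is 1.72 Å long (bond order 0.95). At 95% of that stretch the path is not yet at its end: the energy there lies 16.8 kcal/mol above the minimum at the product end of the path. Over the whole step the calculation has a reaction energy of -36.7 kcal/mol in electronic energy between the minima at the two ends of the path at B3LYP-D3(BJ)/def2-SVP in the gas phase.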